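The reactant is an aryl allyl ether: a benzene ring bears an oxygen atom, and that oxygen carries a four-carbon chain made of a methylene group, a trans double bond and a terminal methyl group. The labelled reaction is `C/[CH:2]=[CH:3]/[CH2:11][O:5][c:9]1[cH:7][cH:8][cH:6][cH:1][cH:4]1>>C[C@@H:2]([CH:3]=[CH2:11])[C@@H:7]1[C:9](=[O:5])[CH:4]=[CH:1][CH:6]=[CH:8]1`. In the product the ring is a cyclohexadienone with the chain attached next to the carbonyl group. One bond forms, C7-C2, and one bond breaks, O5-C11.

Bond by bond, the Wiberg order (IAO basis, at B3LYP-D3(BJ)/def2-SVP) at the reactant end of the path, then at the transition state, then at the product end: C7-C2 0.00, 0.37, 0.92; O5-C11 0.94, 0.24, 0.00; C9-O5 1.06, 1.48, 1.79; C11-C3 1.02, 1.57, 1.96; C7-C9 1.35, 1.16, 0.96; C3-C2 1.92, 1.36, 1.02; C7-C8 1.47, 1.26, 1.03; C8-C6 1.41, 1.58, 1.81; C6-C1 1.45, 1.27, 1.13; C1-C4 1.43, 1.61, 1.74. O5-C11 is the link between the ether oxygen and its methylene group, and C7-C2 joins a ring carbon next to the oxygen-bearing carbon to the methyl-bearing alkene carbon; at the transition state O5-C11, which breaks, has gone through 75% of its change in bond order, the most among the bonds that form or break, and C7-C2, which forms, through 40%, the least. Six of the labelled atoms form a chair-shaped ring at the transition state, closed by these two bonds. C7-C2 makes up 56% of the stretching of the two forming and breaking bonds in the transition state's imaginary mode (347i cm-1): the largest share.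

The IAO charges on the labelled atoms, at B3LYP-D3(BJ)/def2-SVP, in e, again at the reactant end of the path, the transition state and the product end: C7 -0.17, -0.17, -0.16; C9 0.20, 0.28, 0.35; O5 -0.33, -0.45, -0.41; C11 -0.04, -0.16, -0.29; C3 -0.16, -0.16, -0.11; C2 -0.11, -0.04, -0.07; C8 -0.13, -0.13, -0.11; C6 -0.16, -0.16, -0.16; C1 -0.13, -0.13, -0.10; C4 -0.20, -0.19, -0.19. C11 is the methylene carbon of the chain, bonded to O5 in the reactant and drawn as the terminal alkene carbon in the product, while O5 is drawn as the ether oxygen on one side and the carbonyl oxygen on the other; in the calculation, the two largest shifts toward negative charge among the labelled atoms on the way to the transition state are C11's and O5's: 0.12 e and 0.12 e. Of the whole shift in charge on the labelled atoms about half lies before the transition state. Added up over the changing bonds that end at one atom, the Wiberg orders at the reactant end of the path, at the transition state and at the product end come to: C11 (O5-C11 and C11-C3): 1.96, 1.81, 1.96, lowest at the transition state; O5 (O5-C11 and C9-O5): 2.00, 1.72, 1.79, at the transition state neither lowest nor highest by as much as 0.10. For the rearrangement of the ether to the dienone the calculation gives a 40.3 kcal/mol barrier in electronic energy above the reactant at its lowest located minimum at ωB97M-V/def2-TZVP//B3LYP-D3(BJ)/def2-SVP in the gas phase.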